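Good morning; today we begin with the frontier orbitals of two small molecules. Partner A is `CC(=O)[C:5](C)=[N+:6]=[N-:7]`, which bears C5, N6 and N7, and partner B is `COC[CH:9]=[S:2]`, which bears S2 and C9. Where do their orbitals lie? On one side you have the HOMO of partner A at -6.4 eV at B3LYP-D3(BJ)/def2-SVP and the LUMO of partner A at -1.7 eV at B3LYP-D3(BJ)/def2-SVP. On the other side stand the HOMO of partner B at -6.1 eV at B3LYP-D3(BJ)/def2-SVP and the LUMO of partner B at -2.3 eV at B3LYP-D3(BJ)/def2-SVP. Which pairing of a filled with an empty orbital lies closer? The gap from the HOMO of partner A to the LUMO of partner B at B3LYP-D3(BJ)/def2-SVP, 4.1 eV, is smaller than the gap from the HOMO of partner B to the LUMO of partner A at B3LYP-D3(BJ)/def2-SVP, 4.4 eV.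

Now put the step on the board: `CC(=O)[C:5](C)=[N+:6]=[N-:7].COC[CH:9]=[S:2]>>COC[C@H:9]1[N:7]=[N:6][C@@:5](C)(C(C)=O)[S:2]1`. The step drawn here, read from left to right, is a 1,3-dipolar cycloaddition of a diazo compound to a thiocarbonyl group.

Read the drawing with me. C5 carries a methyl group and an acetyl group, and it is joined to N6, the middle atom of the chain, with N7 at the end. C9 carries a hydrogen and a methoxymethyl group, and it is joined to S2. What has to happen? C5-S2 forms and N7-C9 forms, while C5-N6 drops to a single bond and S2-C9 drops to a single bond. The product is a five-membered ring with a nitrogen-nitrogen double bond in it. That leaves you with open questions. Do the two new bonds get equally far at the saddle point? Which way does charge travel? How high is the climb, and where does it end?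

Take the saddle point, which the calculation finds with a single imaginary frequency of 338i cm-1. It shows 2.47 Å for C5-S2 and 2.12 Å for N7-C9 at the transition state. Set them beside C5-S2 at 1.86 Å at the product end of the path and N7-C9 at 1.47 Å.

How far has each bond come? The bond orders are of Wiberg's kind, in the IAO basis and the charges are IAO charges, at B3LYP-D3(BJ)/def2-SVP. The saddle point carries a bond order of 0.31 for C5-S2 at the transition state and a bond order of 0.38 for N7-C9. For bonds that the partners brought along, you find a bond order of 1.28 for C5-N6, a bond order of 1.50 for S2-C9 and a bond order of 2.25 for N6-N7. In terms of progress, C5-S2 stands at 33% of its change in bond order, and N7-C9 stands at 37% of its change in bond order. N7-C9 and C5-S2 are about equally far along at the transition state.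

Where between reactant and product does this saddle point lie? The transition state is early, and the path has a single stage.

Which way does charge travel? Partner A has given up 0.14 e of charge at the transition state, and partner B has taken up 0.14 e of charge at the transition state.

Now for the energies. What follows is enthalpy at M06-2X/def2-TZVP on geometries from B3LYP-D3(BJ)/def2-SVP in the gas phase, with each barrier counted from the complex of the two partners, wherever nothing else is named. What does it cost to bend each partner into shape? The electronic distortion energy of partner A at B3LYP-D3(BJ)/def2-SVP in the gas phase, 18.9 kcal/mol, is larger than that of partner B, 7.5 kcal/mol. How strongly do the two bent partners attract each other? The calculation arrives at an electronic interaction energy of -24.5 kcal/mol between the two distorted partners at the transition state at B3LYP-D3(BJ)/def2-SVP in the gas phase.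

How high, then, is the barrier? The computed answer is an 11.6 kcal/mol barrier at M06-2X/def2-TZVP//B3LYP-D3(BJ)/def2-SVP in the gas phase, in enthalpy, above the complex of the two partners. And where does the step end? The path closes with a -20.9 kcal/mol reaction energy at M06-2X/def2-TZVP//B3LYP-D3(BJ)/def2-SVP in the gas phase, in enthalpy, between the minima at the two ends of the path.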